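Question: for the shift of the methyl group in `Cn1ccnn1` to give `C[C@H]1C=NN=N1`, describe how the changing bonds stand along the reaction path, where the transition state lies and how high the barrier is.

Answer. The reaction with its labels is `[n:2]1[n:5][n:1]([CH3:6])[cH:4][cH:3]1>>[N:2]1=[CH:3][C@H:4]([CH3:6])[N:1]=[N:5]1`. The reactant is a ring of five atoms. Three of them are nitrogen atoms, N1, N5 and N2, linked in that sequence, and two are carbon atoms, C3 and C4. N1 carries the methyl carbon C6 and stands in the ring between N5 and C4. C4 carries one hydrogen atom and is bonded to C3, which also carries one hydrogen atom and is bonded to N2. In the product the five ring atoms are linked as they were, but the methyl group now stands on C4. C4 keeps its hydrogen atom, so it has four different neighbours and is drawn as a stereocentre.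

Two bonds change as drawn. C6-N1 breaks. C6-C4 forms. N1 and C4 are direct neighbours in the ring, so the methyl carbon moves from one ring atom to the adjacent one, and the reacting atoms C6, N1 and C4 form a ring of three atoms in the transition state. Around the ring the drawn double bonds also take new places: the product has one between N2 and C3 and one between N1 and N5, while C4 is joined to both of its ring neighbours by single bonds.

Three things are open. Where in the stretch of bond changes does the transition state lie? How do C6-N1 and C6-C4 stand there? How high is the barrier?

Two conventions come in here. On the energies, barriers are counted from the minimum at the reactant end of the path; unless something else is named they are given in electronic energy, in the gas phase, at B3LYP-D3(BJ)/def2-SVP. On the electronic structure, the bond orders are of Wiberg's kind, in the IAO basis and the charges are IAO charges.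

As to the course of the reaction, the path has a single stage. As to the position of the saddle point, the transition state lies at 49% of the stretch of the path in which the bonds change, and judged by how far the bond changes have come, the transition state is central.

The thing to look at near the top of the path is the methyl carbon between its two partners, with its distance and its bond order to each. The calculation gives that at 51% of the stretch of the path in which the bonds change the electronic energy at B3LYP-D3(BJ)/def2-SVP in the gas phase is 72.8 kcal/mol above the minimum at the reactant end of the path, with C6-C4 at 1.97 Å (bond order 0.45), C6-N1 at 1.91 Å (0.43). For the single bonds, C6-N1 is half changed at 47% of the stretch of the path in which the bonds change, and C6-C4 is half changed at 53% of that stretch.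

The height of the top is the next question. For the climb the calculation gives a 72.9 kcal/mol barrier in electronic energy above the minimum at the reactant end of the path at B3LYP-D3(BJ)/def2-SVP in the gas phase. On the same geometries it gives a 68.1 kcal/mol barrier in electronic energy above the minimum at the reactant end of the path at ωB97M-V/def2-TZVP//B3LYP-D3(BJ)/def2-SVP in the gas phase.

What remains is the product end of the stretch. There the things to look at are the contact of C6 with the nitrogen atom it has left, its bond to C4, and the energy that still separates this point from the reactant minimum. The calculation gives that at 99% of the stretch of the path in which the bonds change the electronic energy at B3LYP-D3(BJ)/def2-SVP in the gas phase is 40.5 kcal/mol above the minimum at the reactant end of the path, with C6-C4 at 1.61 Å (bond order 0.92), C6-N1 at 2.18 Å (0.05).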